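`C/[N:2]=[N+:9](\C)[N-:3]c1cccc(Cl)c1.C[C:5]#[CH:7]`

The ring of atoms in which the bonds change holds five atoms at the saddle point, N2, N9, N3, C5 and C7, and the step that builds it is `C/[N:2]=[N+:9](\C)[N-:3]c1cccc(Cl)c1.C[C:5]#[CH:7]>>C[N:2]1[N:9](C)[N:3](c2cccc(Cl)c2)[C:5](C)=[CH:7]1`. The step drawn here, read from left to right, is a 1,3-dipolar cycloaddition of an azimine to an alkyne.

What are the two molecules? The azimine is an open chain of three nitrogens, N2, N9 and N3. N2 carries a methyl group and is drawn with a double bond to N9. N9, the central nitrogen, carries a second methyl group and a formal positive charge. N3 carries a formal negative charge and a chlorophenyl group, with the chlorine meta to the ring carbon bonded to N3. The alkyne is propyne: C5 carries a methyl group, C7 carries a hydrogen, and C7-C5 is drawn as a triple bond.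

Which end of the chain meets which carbon? N2, the end with the methyl group, meets C7, the carbon with the hydrogen, and N2-C7 forms. N3, the end with the chlorophenyl group, meets C5, the carbon with the methyl group, and N3-C5 forms. These are the two new bonds of the step, and they tie both ends of the chain to the two alkyne carbons.

What becomes of the bonds already present? N2-N9 drops to a single bond. C7-C5, a triple bond in the alkyne, is drawn as a double bond in the product. N9-N3 is drawn single on both sides of the arrow. No bond breaks, and the product is drawn with no formal charges.

What does the product carry, and where? The chain and the alkyne have closed into a ring of three nitrogens and two carbons. Going round it, N2 bears a methyl group, N9 bears a methyl group, and N3 bears the chlorophenyl group. C5, next to N3, bears the methyl group of the propyne, and C7, next to N2, bears the hydrogen. The double bond of the ring lies between the two carbons, and the three nitrogens stand in a row.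

How far have N2-C7 and N3-C5 come at the saddle point of this step, and where does this step stand among the steps of its class?

At B3LYP-D3(BJ)/def2-SVP in the gas phase: electronic energies, counted from the complex of the two partners; a bond's progress is the share made of its change in Wiberg bond order between the path's two ends. 21.6 kcal/mol is the barrier, -47.2 kcal/mol the reaction energy. The saddle point in numbers: N2-C7 2.00 Å (bond order 0.41) and N3-C5 2.24 Å (bond order 0.30).

On the mean the two forming bonds have come 34% of their way at the saddle point; the 158 steps of its class computed alike show a median of 30%, eight of ten between 28% and 32%: this step lies over the upper end of that span. Up to a reaction energy of -51.5 kcal/mol, their median, these steps make up the more downhill half, with saddle points at a median of 29%; the other half at 30%: within a point of each other: in this class the two halves do not part; this step is of the less downhill half. Taken class by class, 87 classes computed alike: the classes' saddle points lie at a median of 27% in the third with the most downhill median reaction energies (-107.9 kcal/mol to -31.5 kcal/mol), 39% in the middle third, 51% in the third at the uphill end (-9.5 kcal/mol to +39.7 kcal/mol); this step's class, at -51.5 kcal/mol, belongs to the first third; for related steps textbooks know this direction, the more downhill the earlier the saddle point, as the Hammond postulate. In this step's class the bonds have come within 2 points of the class's median in eight of ten or more of the steps: so much to allow for on a next step of the class.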